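The bonds to be made and broken can be read from the reaction as drawn: `O=[S:9]1(=O)[CH2:1][C:6](C(F)(F)F)=[CH:4][C@H:5]1c1ccccc1>>O=[S:9]=O.FC(F)(F)[C:6](=[CH2:1])/[CH:4]=[CH:5]\c1ccccc1`. The step drawn here, read from left to right, is a cheletropic loss of sulfur dioxide from a 3-sulfolene to a diene.

Two bonds break, C1-S9 and C5-S9, and these are the two bonds that hold the sulfur in the ring. No new bond joins two atoms that were apart in the reactant: the other changes lie in the carbon chain that stays behind. C1-C6 rises to a double bond, C4-C5 rises to a double bond, and C6-C4 drops to a single bond.

The reactant is a five-membered ring of S9, C1, C6, C4 and C5. S9 bears two oxygens, each drawn with a double bond, and it is the one ring atom that is not carbon. C1 is a methylene carbon between S9 and C6. C6 carries the trifluoromethyl group and is joined by the ring's one carbon-carbon double bond to C4, which bears one hydrogen. C5 bears one hydrogen and the phenyl group, links C4 to S9, and is the one stereocentre of the molecule, drawn as a single enantiomer. S9 is thus held by two unlike carbons: C1 with two hydrogens, C5 with one hydrogen and the phenyl group.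

Two molecules leave the step. One is sulfur dioxide, `O=[S:9]=O`, which is S9 with its two oxygens. The other is the open-chain diene `[CH2:1]=[C:6](/[CH:4]=[CH:5]\c1ccccc1)C(F)(F)F`: C1 is now a methylene end, C5 is a stereocentre no longer, and the phenyl group on C5 stands cis to C6 across C4-C5.

The geometries come from B3LYP-D3(BJ)/def2-SVP; the barriers, electronic energies in the gas phase, count from the reactant at its lowest located minimum. The barrier of this step: 20.1 kcal/mol at B3LYP-D3(BJ)/def2-SVP; 25.4 kcal/mol at B3LYP-D3(BJ)/def2-TZVP; the move, +5.3 kcal/mol. The 477 steps of its class computed alike show +5.2 kcal/mol in the median for that change, eight of ten between +3.7 kcal/mol and +6.3 kcal/mol: this step lies inside that span. Add the class's median to a barrier at B3LYP-D3(BJ)/def2-SVP: in eight of ten or more of these steps the sum lay within 1.5 kcal/mol of the barrier at B3LYP-D3(BJ)/def2-TZVP; on a next step of the class allow for as much. This step's own sum, 25.3 kcal/mol, misses its barrier at B3LYP-D3(BJ)/def2-TZVP by 0.1 kcal/mol: within the allowance. This step's barrier is better taken from ωB97M-V/def2-TZVP, which on the same geometries gives 35.4 kcal/mol.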